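Bonds to make and break, by label, all read from `CC(=O)[CH:4]=[N+:1]=[N-:9].C[CH:5]=[S:6]>>CC(=O)[C@H:4]1[N:1]=[N:9][C@@H:5](C)[S:6]1`. The step drawn here, read from left to right, is a 1,3-dipolar cycloaddition of a diazo compound to a thiocarbonyl group. C4-S6 and N9-C5 are the new bonds on the product side. C4-N1 drops to a single bond, and S6-C5 drops to a single bond. On the left stands the diazo compound: C4 carries one hydrogen and an acetyl group and is doubly bonded to N1, which has the formal positive charge, with the formal negative charge on the terminal N9. Its partner is a thioaldehyde: C5 carries one hydrogen and a methyl group and is doubly bonded to S6. On the right stands one neutral molecule, a five-membered ring of C4, N1, N9, C5 and S6 with a double bond between the two nitrogens. C4 and C5 are both stereocentres there, each drawn with a defined configuration. A reaction energy is the difference between the separate, relaxed molecules of the two sides; only the level of the energy changes: the geometries are those of B3LYP-D3(BJ)/def2-SVP; all energies are electronic energies in the gas phase. The reaction energy of this step is -25.7 kcal/mol at M06-2X/def2-TZVP, -28.5 kcal/mol at ωB97M-V/def2-TZVP: a shift of -2.8 kcal/mol. In this class, with 71 steps counted, the shift has its median at -3.3 kcal/mol; -4.0 kcal/mol to -2.6 kcal/mol holds eight of ten; this step is among those counted and lies inside that span. On a further step of the class, its reaction energy at M06-2X/def2-TZVP less 3.3 kcal/mol stands for the one at ωB97M-V/def2-TZVP, usually to within 0.7 kcal/mol, that span's farthest reach from its median; it is the shift's spread that the margin measures: how near either level comes to the true value is another matter. On this step: -25.7 kcal/mol less 3.3 kcal/mol gives -29.0 kcal/mol; the value computed at ωB97M-V/def2-TZVP is -28.5 kcal/mol, a gap of 0.5 kcal/mol, inside the margin.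

How often such an estimate holds was counted on some computed cases of the class; for further cases it may hold less often.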